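Student: How high is the barrier for shifting the hydroxyl group from one ring carbon to the other, and how close did a forecast made from the drawings alone come?

Tutor: Let us begin with what the forecaster had to work with. It saw the drawn structures, the bonds that change, and the method that was to be applied. It saw no energy, no distance and no bond order.

The structures are quickly read. The reactant is `C[C:5]1([OH:4])ON[CH:6]=[N:9]1`, a ring of five atoms in which C5 carries a methyl group, the hydroxyl oxygen O4, a ring oxygen and the ring nitrogen N9. N9 is doubly bonded to C6, and C6 carries one hydrogen. The product is `C[C:5]1=[N:9][CH:6]([OH:4])NO1`. Setting the two drawings side by side, C5-O4 breaks and C6-O4 forms. C6-N9 drops to a single bond and C5-N9 rises to a double bond. The four reacting atoms O4, C5, N9 and C6 make up a ring of four atoms at the transition state.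

Now the forecast. The forecaster pictured O4 bridging the two carbons over N9. It reasoned that the five-membered ring fixes the angle at N9, so that both partial carbon-oxygen bonds would be long and weak. The barrier was therefore expected to be high. The forecaster thought that lone pairs on the oxygen could soften the cost somewhat. The forecaster judged reactant and product to be close in energy, and it concluded that the transition state should be central. Both carbon-oxygen contacts were expected to be stretched to nearly equal lengths. The breaking one was guessed to be marginally the shorter, because the forecaster thought that the ring oxygen on C5 helps to keep O4 close.

Next, the saddle point as calculated. Its geometry shows lengths of 2.25 Å for C6-O4 and 2.28 Å for C5-O4 at the transition state. For what comes next a definition is needed: the bond orders are of Wiberg's kind, in the IAO basis and the charges are IAO charges, at B3LYP-D3(BJ)/def2-SVP on the data set's geometries. At the saddle point we find C6-O4 with a bond order of 0.29 at the transition state and C5-O4 with a bond order of 0.26. The two carbon-nitrogen bonds appear as C6-N9 with a bond order of 1.43 and C5-N9 with a bond order of 1.40. On how far each carbon-oxygen bond has come: C6-O4 has made 30% of its change in bond order, and C5-O4 has made 74% of its change in bond order. The migrating oxygen carries -0.80 e on O4.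

Before any energy, the convention: barriers are counted from the reactant as the data set optimised it on its own; unless something else is named they are given in electronic energy, in the gas phase, at B3LYP-D3/TZVP. The RGD1 data set reports no path followed from this saddle point at a DFT level; it assigned the saddle point to this reaction with a trained classifier; the energies, at B3LYP-D3/TZVP, are the set's own, and the bond orders and charges are ours, at B3LYP-D3(BJ)/def2-SVP on the set's geometries. The calculation gives a 59.3 kcal/mol barrier in electronic energy at B3LYP-D3/TZVP in the gas phase (above the reactant as the data set optimised it on its own). For the two sides it gives a reaction energy in electronic energy at B3LYP-D3/TZVP in the gas phase (between the molecules of the two sides, each as the data set optimised it on its own) that comes to -1.0 kcal/mol. For the way back it gives a reverse barrier of 60.3 kcal/mol in electronic energy at B3LYP-D3/TZVP in the gas phase (above the product as the data set optimised it on its own).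

That leaves the verdicts, item by item. On the height: the blind forecast of 42.0 kcal/mol for the barrier in electronic energy at B3LYP-D3/TZVP in the gas phase (above the reactant as the data set optimised it on its own) lies 17.3 kcal/mol under the calculated value. On the forming bond: the blind forecast of 2.00 Å for C6-O4 at the transition state is 0.25 Å shorter than the calculated value. On the breaking bond: the forecast of 1.95 Å for C5-O4 is 0.33 Å shorter than the calculated value. On the position of the saddle point: the blind forecast that the transition state would be central holds: the saddle point is central.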